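Bonds to make and break in `C1COC(/[CH:3]=[CH:5]/[CH2:9][N:7]=[N+:4]=[N-:8])O1>>C1COC([C@@H:3]([N:8]=[N+:4]=[N-:7])[CH:5]=[CH2:9])O1`: N8-C3 to make, N7-C9 to break. The step drawn here, read from left to right, is a [3,3]-sigmatropic shift of an allylic azide (Winstein rearrangement).

The reactant is one neutral molecule and the product is an isomer of it, so nothing comes in and nothing leaves. Start at the ring of the reactant: a five-membered dioxolane ring made of two oxygens, two methylene carbons and one acetal carbon. That acetal carbon bears one hydrogen and the side chain, which begins at C3. C3 is an alkene carbon with one hydrogen, double-bonded to C5, which also has one hydrogen, and the double bond is drawn E. C5 is bonded to C9, a methylene carbon, and C9 holds the azide through N7. The azide runs N7, N4, N8, with a formal plus charge on the central N4 and a formal minus charge on N8 at the free end. Written out, the chain reads C3, C5, C9, N7, N4, N8, and N8-C3 joins its two ends.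

C5-C3 drops to a single bond, and C9-C5 rises to a double bond. N8-N4 and N4-N7 are drawn double on both sides of the arrow. New in the product: C3 is a stereocentre bearing hydrogen, the acetal carbon, C5 and the azide through N8; C5 and C9 form a vinyl group with C9 as its terminal methylene; the formal minus charge stands on N7 at the free end. The dioxolane ring is drawn unchanged.

Counted from the reactant at its lowest located minimum: electronic energies, gas phase, geometries from B3LYP-D3(BJ)/def2-SVP throughout. The barrier of this step: 24.4 kcal/mol at B3LYP-D3(BJ)/def2-SVP; 23.2 kcal/mol at B3LYP-D3(BJ)/def2-TZVP; the move, -1.2 kcal/mol. That move has a median of -2.2 kcal/mol in its class (46 steps computed alike) and runs from -2.6 kcal/mol to -1.6 kcal/mol in eight of ten: this step lies over the upper end of that span. The barrier at B3LYP-D3(BJ)/def2-SVP with the class's median added came within 0.6 kcal/mol of the barrier at B3LYP-D3(BJ)/def2-TZVP in eight of ten or more of these steps: allow for as much on a next step of the class. For this step the sum did not come within the allowance: 22.2 kcal/mol, 1.0 kcal/mol from its barrier at B3LYP-D3(BJ)/def2-TZVP; with nothing added the two barriers lie 1.2 kcal/mol apart; this step is itself among the 46 steps counted.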